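In `Fc1c(F)c(F)c([C:7]#[N+:1][CH2-:5])c(F)c1F.CN(C)[C:9]#[N:6]>>CN(C)[C:9]1=[N:6][CH2:5][N:1]=[C:7]1c1c(F)c(F)c(F)c(F)c1F` the bonds to make are C7-C9 and C5-N6. The step drawn here, read from left to right, is a 1,3-dipolar cycloaddition of a nitrile ylide to a cyano group. The ylide `[CH2-:5][N+:1]#[C:7]c1c(F)c(F)c(F)c(F)c1F` is a chain of three atoms: C7, N1 and C5. C7 carries a phenyl ring with fluorine on all five of its free positions, and a triple bond joins C7 to N1. N1 has the formal positive charge and a single bond to C5, and C5 is a methylene end with the formal negative charge. The other molecule, `CN(C)[C:9]#[N:6]`, is a cyano group whose carbon, C9, carries a dimethylamino group, and whose nitrogen, N6, has only its triple bond to C9. The new bond C7-C9 joins the carbon bearing the fluorinated ring to the carbon bearing the dimethylamino group. The new bond C5-N6 joins the methylene carbon to the cyano nitrogen. In the product `CN(C)[C:9]1=[N:6][CH2:5][N:1]=[C:7]1c1c(F)c(F)c(F)c(F)c1F` these two bonds close a five-membered ring of C7, C9, N6, C5 and N1. C9-N6 is drawn there as a double bond, and the triple bond of the ylide is also drawn as a double bond. The two formal charges are gone from the drawing, and C5 stands as a methylene between two nitrogens. A barrier is counted from the separated molecules; every barrier here is an electronic energy at B3LYP-D3(BJ)/def2-SVP; nothing was optimised in a solvent model: the gas-phase geometries are kept, and the energy in such a model is computed on them as they are. For this step the calculation gives a barrier of 5.4 kcal/mol in the gas phase and of 9.8 kcal/mol in a conductor-like polarizable continuum model of acetonitrile: a change of +4.4 kcal/mol. Among the steps counted for the class, 34 in all, the barrier shifts by a median of +2.0 kcal/mol, in eight of ten steps by +0.4 kcal/mol to +3.8 kcal/mol; this step, itself counted, lies above that span. When a further step of the class is taken up, add 2.0 kcal/mol to the value in the gas phase, and the result estimates that step's barrier in the conductor-like model of acetonitrile, the margin being 1.8 kcal/mol, the span's greatest distance from the median; the margin speaks of the shift alone and leaves open whether the continuum model is right; the margin of this class is larger than half of its median shift (1.8 kcal/mol against 2.0 kcal/mol): in eight of ten counted steps the barrier shifts the same way, by +0.4 kcal/mol at one end and +3.8 kcal/mol at the other, so the class gives the direction and not the size. With this step's own numbers the rule reads 5.4 kcal/mol plus 2.0 kcal/mol, or 7.4 kcal/mol; in the conductor-like model of acetonitrile the calculation finds 9.8 kcal/mol, a distance of 2.4 kcal/mol, outside the margin; without the 2.0 kcal/mol of the rule the gap is 4.4 kcal/mol.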